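`CC(=O)[C:9]#[N+:7][O-:2].C[C:3]#[C:1]C1CCC1`

Two bonds have to be made, C9-C1 and O2-C3, and the two sides of the step are drawn as `CC(=O)[C:9]#[N+:7][O-:2].C[C:3]#[C:1]C1CCC1>>CC(=O)[c:9]1[n:7][o:2][c:3](C)[c:1]1C1CCC1`. As drawn, from left to right, this step is a 1,3-dipolar cycloaddition of a nitrile oxide to an alkyne. Two molecules stand on the left. One, `CC(=O)[C:9]#[N+:7][O-:2]`, is the nitrile oxide: C9 is triple-bonded to N7, which carries a formal positive charge and is bonded to O2, which carries a formal negative charge. An acetyl group is bonded to C9 through its carbonyl carbon. The other, `C[C:3]#[C:1]C1CCC1`, is the alkyne: a triple bond joins C1 and C3, with a methyl group on C3 and a cyclobutyl group, a ring of four carbons, on C1. One molecule stands on the right, `CC(=O)[c:9]1[n:7][o:2][c:3](C)[c:1]1C1CCC1`, an isoxazole with no formal charges, whose five-membered ring runs through O2, N7, C9, C1 and C3. No bond between two atoms is gone outright: C9-N7, triple on the left, is drawn double on the right, and C1-C3 likewise. The new bond C9-C1 links the carbon bearing the acetyl group to the carbon bearing the cyclobutyl group. The new bond O2-C3 links the oxygen to the carbon bearing the methyl group. A reaction energy is the difference between the separate, relaxed molecules of the two sides; all energies are electronic energies in the gas phase; the two levels differ in how the energy is computed, not in the structures: the geometries are those of B3LYP-D3(BJ)/def2-SVP. The reaction energy of this step is -82.6 kcal/mol at M06-2X/def2-TZVP, -87.5 kcal/mol at ωB97M-V/def2-TZVP: a shift of -4.9 kcal/mol. In this class, with 231 steps counted, the shift has its median at -4.8 kcal/mol; -5.4 kcal/mol to -3.9 kcal/mol holds eight of ten; this step is among those counted and lies inside that span. On a further step of the class, the reaction energy at ωB97M-V/def2-TZVP is estimated as the one at M06-2X/def2-TZVP less 4.8 kcal/mol; 0.9 kcal/mol is the margin, as far as that span reaches from the median; it is the shift's spread that the margin measures: how near either level comes to the true value is another matter. This step by the rule: -82.6 kcal/mol less 4.8 kcal/mol comes to -87.4 kcal/mol; the calculation at ωB97M-V/def2-TZVP has -87.5 kcal/mol, a gap of 0.1 kcal/mol, inside the margin.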